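`C[C:4]1=[CH:2][C:1](=O)[C@H:8]1F`

Bonds to make and break, by label: C1-C8, C1-C2, C4-C8 and C2-C4, all four in `C[C:4]1=[CH:2][C:1](=O)[C@H:8]1F>>C/[C:4]([CH:2]=[C:1]=O)=[CH:8]\F`. As drawn, from left to right, this step is an electrocyclic ring opening of a cyclobutenone to a vinylketene.

Start with the left side. The reactant is a ring of four carbons holding a ketone carbonyl and one ring double bond. Walking round it by label: C1 is the carbonyl carbon, bonded to C2 and to C8. C2 bears one hydrogen and is double-bonded to C4. C4 bears the methyl group and is singly bonded to C8. C8 bears a fluorine and a hydrogen, and it closes the ring back to C1. With four different things attached, C8 is the one stereocentre drawn.

Now the right side. The product is an open chain with no ring left. Reading from the oxygen: the oxygen is double-bonded to C1, C1 is double-bonded to C2, C2 is singly bonded to C4, and C4 is double-bonded to C8. The stretch from the oxygen through C1 to C2 is the ketene end, and C4-C8 is the vinyl part, with its double-bond geometry specified in the drawing. The fluorine stays on C8 and the methyl group stays on C4.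

Bond by bond, then. C1-C8 breaks, and it is the one bond lost outright. No new pair of atoms gets joined, so nothing here forms from scratch. C1-C2 rises to a double bond. C4-C8 rises to a double bond. C2-C4 drops to a single bond. The carbon-oxygen bond is drawn double on both sides and stays out of the account.

Groups at the reacting atoms, for later reference: the breaking bond has the fluorine at one end, on C8, and the carbonyl oxygen at the other, on C1. The methyl group is on C4, the ring neighbour of C8, and C2 carries just its hydrogen between C1 and C4. Apart from the methyl carbon, the oxygen and the fluorine, every heavy atom is one of the four labelled carbons.

Counted from the minimum at the reactant end of the path, the energies are electronic, at B3LYP-D3(BJ)/def2-SVP in the gas phase; how far a bond has come is measured by the share made of its change in Wiberg bond order from end to end of the path. This step's barrier is 22.6 kcal/mol and its reaction energy -1.7 kcal/mol. The saddle point in numbers: C1-C8 2.09 Å (bond order 0.41). The 632 steps of its class, computed alike, have a median of 59% for how far the breaking bond has come at the saddle point, and eight of ten lie between 56% and 63%; here it is 57%: this step lies at the lower edge of that span, within a point of its end. Cut in two at their median reaction energy, -1.5 kcal/mol, these steps part so: the half with the lower reaction energies has its saddle points at a median of 58%, the other half at 60%: in this class the bonds have come less far at the saddle points of the steps with the lower reaction energies; this step is of the half with the lower reaction energies. Three classes, computed alike and ordered by their median reaction energies, each with that median and, behind it, the median of how far the bonds have come at its saddle points: a 1,3-dipolar cycloaddition of an azide to an alkyne, 145 steps: -66.6 kcal/mol, 22%; a 1,3-dipolar cycloaddition of a nitrone to an alkene, 415 steps: -20.9 kcal/mol, 39%; this step's class, 632 steps: -1.5 kcal/mol, 59%. On a next step of this step's class allow for 4 points to either side of the class's median: eight of ten or more of its steps lie within that; less far the lower that next step's reaction energy.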